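Exam question: in `C/[N:1]=[N+:3](\C)[N-:9]C.C[CH:4]=[CH2:7]>>C[N:1]1[N:3](C)[N:9](C)[C@@H:4](C)[CH2:7]1`, which bonds have to be made, which bonds change, and what does each reacting atom carry?

As drawn, from left to right, this step is a 1,3-dipolar cycloaddition of an azimine to an alkene.

N1-C7 and N9-C4 have to be made, and these are the two new bonds of the step. N1-N3 drops to a single bond, and C7-C4 drops to a single bond. N3-N9 is drawn as a single bond on both sides of the arrow, and no bond is drawn as breaking outright.

The azimine `C/[N:1]=[N+:3](\C)[N-:9]C` is a chain of three nitrogen atoms, N1, N3 and N9, with N3 in the middle. Each of the three bears one methyl group. N1 is joined to N3 by the double bond, N3 carries the formal positive charge, and N9 carries the formal negative charge. N1 and N9 are the two ends of the chain, and they are the atoms that take up the alkene.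

The alkene `[CH2:7]=[CH:4]C` is propene, and its double bond joins C4 to C7. C4 carries a methyl group and one hydrogen. C7 is the methylene end, with two hydrogens. The pairing as drawn puts the methylene end C7 on N1 and the methyl-bearing C4 on N9.

At the saddle point the reacting atoms N1, N3, N9, C4 and C7 form a ring of five atoms, and the shape is endo.

The product `C[C@H:4]1[CH2:7][N:1](C)[N:3](C)[N:9]1C` holds a new saturated ring of five atoms, three nitrogens in a row and two carbons. Each nitrogen now bears its methyl group and two ring bonds, and the formal charges are gone. C4 is now a stereocentre, drawn in one configuration.

The geometries come from B3LYP-D3(BJ)/def2-SVP; the barriers, electronic energies in the gas phase, count from the separated molecules. From B3LYP-D3(BJ)/def2-SVP to B3LYP-D3(BJ)/def2-TZVP this step's barrier goes from 15.9 kcal/mol to 20.3 kcal/mol: by +4.4 kcal/mol. The class's own record, 154 steps computed alike: a median move of +6.4 kcal/mol, eight of ten from +4.5 kcal/mol to +7.8 kcal/mol: this step lies under the lower end of that span. What to allow for on a next step of this class computed alike: 1.9 kcal/mol around the barrier at B3LYP-D3(BJ)/def2-SVP with the class's median added, as in eight of ten or more of these steps. This step's own sum, 22.3 kcal/mol, misses its barrier at B3LYP-D3(BJ)/def2-TZVP by 2.0 kcal/mol: more than the allowance.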